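The diene `[CH2:9]=[CH:4]/[CH:5]=[CH:8]/SC` carries a methylthio group on its terminal carbon C8, and its other terminus, C9, is a methylene end. The alkene `[CH2:1]=[CH:6]C(N)=O` carries an amide group on C6, and its other carbon, C1, is a methylene end. Each diene terminus must bond to one alkene carbon, and this can happen in two ways. In the ortho pairing C8-C6 and C9-C1 form, and the two substituted carbons end up as neighbours in the new ring. In the meta pairing C8-C1 and C9-C6 form, and C1 stands between the two substituted carbons. Both pairings have the same changes in the old skeleton: C4-C5 rises to a double bond, while C4-C9, C5-C8 and C1-C6 each drop to a single bond. At every transition state the reacting atoms form a ring of six atoms, and the amide carbonyl is s-cis to the reacting C1-C6 double bond. Each pairing has an endo and an exo path, four paths in all: the exo ortho path leads to `CS[C@H]1C=CCC[C@@H]1C(N)=O`, the endo meta path to `CS[C@@H]1C=CC[C@H](C(N)=O)C1`, the endo ortho path to `CS[C@@H]1C=CCC[C@@H]1C(N)=O` and the exo meta path to `CS[C@@H]1C=CC[C@@H](C(N)=O)C1`.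

The forecaster reasoned that sulfur would act as a strong donor through the diene and leave the largest donor coefficient on C9. The forecaster thought that the amide carbonyl would pull density along the alkene and leave the largest acceptor coefficient on C1. It reasoned that the best matched pairing would join C9 to C1 and C8 to C6. The forecaster argued that the meta pairing would force the two large coefficients apart, so both meta paths should have the taller barriers. Within each pairing the forecaster expected that the endo arrangement would gain a stabilising contact between the amide carbonyl and the diene, and that the exo arrangement would lose it. The forecaster judged that this endo-exo effect would be the smaller of the two. The forecaster expected that the two ortho paths would come first and the two meta paths then, with endo ahead of exo in each pair.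

Unless something else is named, an energy here is an electronic energy at ωB97M-V/def2-TZVP on geometries from B3LYP-D3(BJ)/def2-SVP in the gas phase, and a barrier is counted from the separated molecules. On the sequence of the four barriers, the blind forecast that the barriers would rise in the order the endo ortho path, the exo ortho path, the endo meta path and the exo meta path holds as far as the calculation tells them apart: in rising order of the barrier in electronic energy above the separated molecules at ωB97M-V/def2-TZVP//B3LYP-D3(BJ)/def2-SVP in the gas phase: the endo ortho path, 14.1 kcal/mol, and the exo ortho path, 14.3 kcal/mol, about the same; the exo meta path, 16.7 kcal/mol, and the endo meta path, 17.3 kcal/mol, about the same.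

Within the ortho pairing, the barrier in electronic energy above the separated molecules at ωB97M-V/def2-TZVP//B3LYP-D3(BJ)/def2-SVP in the gas phase of the exo ortho path and that of the endo ortho path lie 0.2 kcal/mol apart, which counts as about the same. The endo ortho path and the exo ortho path lie too close to name a winner. Across the two pairings, the barrier in electronic energy above the separated molecules at ωB97M-V/def2-TZVP//B3LYP-D3(BJ)/def2-SVP in the gas phase of the exo meta path lies 2.6 kcal/mol above that of the endo ortho path. The second meta path enters the same comparison: the barrier in electronic energy above the separated molecules at ωB97M-V/def2-TZVP//B3LYP-D3(BJ)/def2-SVP in the gas phase of the endo meta path lies 3.2 kcal/mol above that of the endo ortho path.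

For the saddle points themselves, charges are IAO charges and bond orders are Wiberg bond orders in the IAO basis, at B3LYP-D3(BJ)/def2-SVP. How far have the new bonds come at each one? The two forming bonds have made 36% of their change in bond order on average at the transition state of the exo ortho path, and the two forming bonds have made 37% of their change in bond order on average at the transition state of the endo meta path. The two forming bonds have made 36% of their change in bond order on average at the transition state of the endo ortho path, and the two forming bonds have made 37% of their change in bond order on average at the transition state of the exo meta path. In the language of position along the path, the transition state is early in all four paths. On the balance between the two forming bonds, in rising order of the synchronicity at the transition state: the endo ortho path, 0.67, and the exo ortho path, 0.69, about the same; the exo meta path, 0.90, and the endo meta path, 0.93, about the same. Within the ortho pairing, at the transition state of the exo ortho path, C9-C1 is further along than C8-C6, and C9-C1 is further along than C8-C6 at the transition state of the endo ortho path.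

The alkene carbons also differ from path to path. The optimised structures have C1 with a charge of -0.23 e at the transition state of the exo ortho path and C6 with a charge of -0.22 e. Beside these stand C6 with a charge of -0.19 e at the transition state of the endo meta path and C1 with a charge of -0.26 e. The third pair is C1 with a charge of -0.24 e at the transition state of the endo ortho path and C6 with a charge of -0.21 e. The fourth is C6 with a charge of -0.20 e at the transition state of the exo meta path and C1 with a charge of -0.24 e.

Turning to the products, in rising order of the reaction energy in electronic energy between the separate, relaxed molecules of the two sides at ωB97M-V/def2-TZVP//B3LYP-D3(BJ)/def2-SVP in the gas phase: the exo ortho path, -46.5 kcal/mol, and the exo meta path, -46.1 kcal/mol, and the endo ortho path, -45.9 kcal/mol, and the endo meta path, -45.8 kcal/mol, about the same.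

The method used for the geometries supplies barriers of its own, beginning with a 6.6 kcal/mol barrier in electronic energy above the separated molecules at B3LYP-D3(BJ)/def2-SVP in the gas phase on the exo ortho path. Beside it stands an 11.0 kcal/mol barrier in electronic energy above the separated molecules at B3LYP-D3(BJ)/def2-SVP in the gas phase on the endo meta path. Then comes a 6.2 kcal/mol barrier in electronic energy above the separated molecules at B3LYP-D3(BJ)/def2-SVP in the gas phase on the endo ortho path. The remaining figure is a 10.6 kcal/mol barrier in electronic energy above the separated molecules at B3LYP-D3(BJ)/def2-SVP in the gas phase on the exo meta path.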